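Notes on one step, drawn as `COC(=O)[C:3]1=[CH:9][C@@H:7]2[C@@H](OC)[C@H](C)[C@H:5]1[O:6][C:1]2=O>>COC(=O)[C:3]1=[CH:5][C@@H](C)[C@H](OC)[CH:7]=[CH:9]1.O=[C:1]=[O:6]`.

The forecaster pictured the bridged lactone shedding carbon dioxide in a single fragmentation. As drawn, from left to right, this step is a retro-Diels-Alder loss of carbon dioxide from the bicyclic adduct of a 2-pyrone and an alkene.

Reading the drawing: the six-membered carbon ring holds C3, C9, C7, C5 and two saturated carbons. The one bonded to C7 carries a methoxy group, and the one bonded to C5 carries a methyl group. C3 carries the ester group and is double-bonded to C9. C5 and C7 are the bridgeheads, and the two-atom bridge O6-C1 spans them, with C1 also carrying the carbonyl oxygen. Two bonds break, C7-C1 and C5-O6, and C1 and O6 leave with the carbonyl oxygen as carbon dioxide. On the ring side, C7-C9 rises to a double bond, C3-C5 rises to a double bond and C9-C3 drops to a single bond. On the leaving side, O6-C1 rises to a double bond.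

The forecaster reasoned that, with the step run backwards, the carbon end of carbon dioxide would bond to the ring first. C5-O6 should then have stretched further at the transition state, with C7-C1 lagging. The forecaster argued that C5 stood allylic to the enoate double bond. Partial positive character at C5 should spread toward the ester-bearing alkene as O6 left, and that should favour early loosening of C5-O6. The ester on C3 was thought to work slightly against forming the diene. The forecaster assumed that the methyl and methoxy groups were spectators. The forecaster judged that a cyclohexadiene offered the step no special driving force, so the barrier should stay in the range normal for extrusions. It guessed one figure for that barrier and one length for each breaking bond, with both bonds stretched and the carbon-oxygen bond stretched more. It pictured a transition state midway between the bicyclic reactant and the separated fragments.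

On to the calculation, geometry before energy. The bicyclic reactant has C7-C1 measuring 1.53 Å at the reactant end of the path and C5-O6 measuring 1.45 Å.

What does the bridge look like at the saddle point? The carbon-carbon side comes first in these notes: the optimised structure has C7-C1 measuring 1.83 Å at the transition state. The forecast of 2.05 Å for C7-C1 was 0.22 Å too long. The oxygen side of the bridge shows C5-O6 measuring 2.14 Å. The forecast of 2.25 Å for C5-O6 was 0.11 Å too long, which counts as a hit. This saddle point carries a single imaginary frequency of 532i cm-1.

How high is the climb to that structure? The convention for every energy in these notes: the level is ωB97M-V/def2-TZVP//B3LYP-D3(BJ)/def2-SVP in the gas phase and the energies are given in electronic energy with zero-point energy, unless something else is named; a barrier is counted from the minimum at the reactant end of the path. The calculation gives a 35.6 kcal/mol barrier in electronic energy with zero-point energy above the minimum at the reactant end of the path at ωB97M-V/def2-TZVP//B3LYP-D3(BJ)/def2-SVP in the gas phase. The blind forecast of 31.0 kcal/mol for the barrier in electronic energy with zero-point energy above the minimum at the reactant end of the path at ωB97M-V/def2-TZVP//B3LYP-D3(BJ)/def2-SVP in the gas phase was 4.6 kcal/mol too low. For the step overall, the computed figure is a reaction energy in electronic energy with zero-point energy between the minima at the two ends of the path at ωB97M-V/def2-TZVP//B3LYP-D3(BJ)/def2-SVP in the gas phase that comes to -7.8 kcal/mol.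

How far has each bond come at the saddle point? Charges are IAO charges and bond orders are Wiberg bond orders in the IAO basis, at B3LYP-D3(BJ)/def2-SVP. The two bridge bonds stand at a C7-C1 bond order of 0.54 at the transition state and a C5-O6 bond order of 0.29. Around the ring, the saddle point has a C7-C9 bond order of 1.31, a C3-C5 bond order of 1.36 and a C9-C3 bond order of 1.38. In the departing fragment there is an O6-C1 bond order of 1.53.

Now the charges on the two bridge atoms that leave. Computed charges put O6 with a charge of -0.33 e at the reactant end of the path beside O6 with a charge of -0.42 e at the transition state. The carbon of that pair has C1 with a charge of 0.52 e at the reactant end of the path beside C1 with a charge of 0.55 e at the transition state.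

Next, the sequence along the path. Along the path C5-O6 changes before C7-C1, and along the path the bonds change in one stage. At the transition state, C7-C1 is less advanced than C5-O6. The imaginary mode tells the same kind of thing in motion: of the stretching of the two breaking bonds in the imaginary mode, C7-C1 makes up 69%.

Progress, bond by bond. C7-C1 has made 42% of its change in bond order at the transition state, and C5-O6 has made 68% of its change in bond order. The pair has a synchronicity of 0.77 at the transition state. The two breaking bonds have made 55% of their change in bond order on average at the transition state. The blind forecast that the transition state would be central holds: the saddle point is central.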